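`CC[C@H:1]1[C:6](=O)[CH:3]=[C:2]1Cl`

C6-C1 breaks, and it is the one bond that is severed in this step; no bond forms between atoms that are apart in the reactant. C6-C3 rises to a double bond, C2-C1 rises to a double bond, and C3-C2 drops to a single bond. The change is written in full as `CC[C@H:1]1[C:6](=O)[CH:3]=[C:2]1Cl>>CC/[CH:1]=[C:2](/Cl)[CH:3]=[C:6]=O`: one molecule goes to one molecule, and the product is an isomer of the reactant.

The reactant, `CC[C@H]1C(=O)C=C1Cl`, is a ketone whose carbonyl carbon belongs to a four-membered carbon ring, labelled `CC[C@H:1]1[C:6](=O)[CH:3]=[C:2]1Cl`. Going round the ring, C1 is joined to C6, C6 to C3, C3 to C2, and C2 back to C1. C6 is the carbonyl carbon and carries the oxygen. C3 and C2 are the two alkene carbons of the ring: C3 bears a hydrogen and C2 bears the chlorine. C1 is the saturated ring carbon, a stereocentre as drawn, and it bears the ethyl group and a hydrogen. The ethyl group thus stands directly on one end of the breaking bond, and the chlorine stands on the ring atom next to that end.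

The product, `CC/C=C(/Cl)C=C=O`, has no ring. Its six carbons form one unbranched chain, labelled `CC/[CH:1]=[C:2](/Cl)[CH:3]=[C:6]=O`, with the methyl carbon of the ethyl group at one end and the oxygen beyond C6 at the other. Along this chain the labelled atoms run C1, C2, C3, C6. The ethyl group remains on C1, which is now an alkene carbon with its hydrogen. The chlorine remains on C2, and the hydrogen on C3 remains there too. C6 ends the carbon chain, doubly bonded to C3 on one side and to the oxygen on the other.

For this reaction's class there is a card, counted over 42 reactions that we computed ourselves; as drawn, each is an electrocyclic ring opening of a cyclobutenone to a vinylketene, and each has a path that joins its two ends; all of them have an alkyl group as their varied group. At ωB97M-V/def2-TZVP//B3LYP-D3(BJ)/def2-SVP in the gas phase, all energies are electronic; a barrier counts from the minimum at the reactant end of the path. The card's barriers have a median of 29.1 kcal/mol; eight of ten lie between 25.0 kcal/mol and 33.3 kcal/mol. With each member left out in turn, the median of the others misses its barrier by 2.5 kcal/mol on the mean and comes within two kcal/mol for 48% of them. This reaction's own estimate, made without it, is 29.1 kcal/mol. Calculated, the barrier is 29.4 kcal/mol. This barrier lies inside the span in which eight of ten of the card's barriers lie. The estimate missed by 0.3 kcal/mol, too low; that is smaller than the card's mean error of 2.5 kcal/mol. At the saddle point, C6-C1 measures 2.09 Å to 2.19 Å in eight of ten of the card's reactions, 2.11 Å by the card's estimate and 2.12 Å in the calculation. By how far its bonds have changed, this is a central transition state.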